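For the step `C[S@@:4](=O)C1CC1.C1CC1[C:5](=[O:3])[O:9][OH:1]>>C[S@@:4](=O)(C1CC1)=[O:1].C1CC1[C:5]([OH:3])=[O:9]`, how high is the barrier, and how far does that number differ from one level of theory to another on a single set of optimised structures?

Two bonds have to form, S4-O1 and H1-O3, and two have to break, O1-H1 and O1-O9. In the peracid `[O:3]=[C:5]([O:9][OH:1])C1CC1`, O1 is the outer oxygen of the peroxide chain and carries H1. O1 ends on S4 as a new oxygen of the sulfone `C[S:4](=O)(=[O:1])C1CC1`, beside the oxygen that the sulfoxide `C[S@@](=O)C1CC1` already has. H1 ends on O3, the oxygen drawn double to C5 in the peracid. C5-O3 drops to a single bond, and O9-C5 rises to a double bond, which leaves the carboxylic acid `O=C(O)C1CC1`. The three-membered rings of both partners stand outside all of these changes.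

As drawn, from left to right, this step is an oxidation of a sulfoxide to a sulfone by a peracid. The barrier is computed for the neutral sulfoxide and the neutral peracid in the gas phase, so it gives no rate, and this step alone does not show how a sulfoxide compares with its sulfide.

The saddle point and the minima on both sides were optimised at B3LYP-D3(BJ)/def2-SVP, and each further level is a single point on those geometries. How high is the saddle point at the level of the optimisation? What do the two further levels give on the same geometries? Unless something else is named, an energy here is an electronic energy at B3LYP-D3(BJ)/def2-SVP in the gas phase and a barrier is counted from the separated molecules.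

The optimised saddle point lies at a 5.6 kcal/mol barrier at B3LYP-D3(BJ)/def2-SVP in the gas phase, in electronic energy, above the separated molecules. A change of basis set comes next, and on the same geometries the calculation gives a 6.4 kcal/mol barrier at B3LYP-D3(BJ)/def2-TZVP//B3LYP-D3(BJ)/def2-SVP in the gas phase, in electronic energy, above the separated molecules. A change of functional comes after that, with a 9.1 kcal/mol barrier at PBE0-D3(BJ)/def2-SVP//B3LYP-D3(BJ)/def2-SVP in the gas phase, in electronic energy, above the separated molecules as its result.

Now the two sides of the step, each taken as relaxed molecules. The optimisation level gives a reaction energy of -53.0 kcal/mol at B3LYP-D3(BJ)/def2-SVP in the gas phase, in electronic energy, between the separate, relaxed molecules of the two sides. On the same geometries, the change of basis set gives a reaction energy of -69.4 kcal/mol at B3LYP-D3(BJ)/def2-TZVP//B3LYP-D3(BJ)/def2-SVP in the gas phase, in electronic energy, between the separate, relaxed molecules of the two sides. The change of functional gives a reaction energy of -57.1 kcal/mol at PBE0-D3(BJ)/def2-SVP//B3LYP-D3(BJ)/def2-SVP in the gas phase, in electronic energy, between the separate, relaxed molecules of the two sides.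

What remains is the size of each shift in the barrier, taken in the same order of levels. Set against B3LYP-D3(BJ)/def2-SVP, B3LYP-D3(BJ)/def2-TZVP//B3LYP-D3(BJ)/def2-SVP moves the barrier, counted from the separated molecules, by 0.8 kcal/mol: the two values count as about the same; both barriers are in electronic energy in the gas phase. For the change of functional, set against B3LYP-D3(BJ)/def2-SVP, PBE0-D3(BJ)/def2-SVP//B3LYP-D3(BJ)/def2-SVP raises the barrier, counted from the separated molecules, by 3.5 kcal/mol; both barriers are in electronic energy in the gas phase.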